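The methyl member: `C[C:8]([CH:3]=[CH2:6])=[CH2:5].C1CC1[CH:9]=[O:2]>>C[C:8]1=[CH:3][CH2:6][O:2][C@H:9](C2CC2)[CH2:5]1`

The formyl member: `O=C[C:8]([CH:3]=[CH2:6])=[CH2:5].C1CC1[CH:9]=[O:2]>>O=C[C:8]1=[CH:3][CH2:6][O:2][C@H:9](C2CC2)[CH2:5]1`

The two reactions shown share their class: either one, taken from left to right as drawn, is a hetero-Diels-Alder reaction of a diene with a heterodienophile.

The single change between the two structures: the methyl member has a methyl group on C8, and the formyl member has a formyl group there. Left-hand side, in each member: two separate molecules. One is the diene, with C5 and C6 as its end carbons and C8 and C3 as its inner carbons. The other is an aldehyde with carbonyl carbon C9, oxygen O2 and a cyclopropyl group on C9. Right-hand side: one molecule, with a six-membered ring of C8, C3, C6, O2, C9 and C5. New on the right, in both members, are C5-C9 and C6-O2, which join the two molecules. The double bonds C5-C8, C3-C6 and C9-O2 are gone: each drops to a single bond. C8-C3 rises to a double bond. The changed group stands on C8 on both sides: an inner diene carbon on the left, a ring carbon on the right. So it stands on an atom whose bonds change, one bond from C5, where C5-C9 forms, and two bonds from C6, where C6-O2 forms.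

At neither level is a structure relaxed again: reactants and products stand as optimised at B3LYP-D3(BJ)/def2-SVP; one definition serves both members: right-hand side less left-hand side, taken between the separate, relaxed molecules of the two sides; reaction energies are ranked with their signs, the more negative being the lower, and not ranked at 1.0 kcal/mol or less apart; what is compared throughout is the electronic reaction energy in the gas phase.

The reaction energies at M06-2X/def2-TZVP are -24.9 kcal/mol (the methyl member) and -28.7 kcal/mol (the formyl member); the difference comes to 3.8 kcal/mol, and the lower value belongs to the formyl member.

Taken at ωB97M-V/def2-TZVP, the reaction energy is -24.8 kcal/mol in the methyl member's case and -28.6 kcal/mol in the formyl member's, so that the formyl member lies 3.8 kcal/mol lower.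

Run the formyl member's reaction forwards and the methyl member's backwards, on paper: the energy of that exchange is the formyl member's reaction energy less the methyl member's.

As the level changes, the methyl member's reaction energy shifts by +0.1 kcal/mol, the formyl member's by +0.1 kcal/mol; the difference is -3.8 kcal/mol both times: unchanged to the tenth.

For this class the count runs over 527 pairs, which draw on 530 reactions: by size, reaction energies shift by 0.7 kcal/mol in the median and differences change by 0.2 kcal/mol; eight in ten differences change by no more than 0.5 kcal/mol; ranking is possible at M06-2X/def2-TZVP for 373 pairs: at ωB97M-V/def2-TZVP the ranking comes out the same in 354, opposite in none, too close to call in 19; that count includes this pair.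

If a further pair from the class is to be judged, carry the difference at M06-2X/def2-TZVP over unchanged; eight times out of ten the difference at ωB97M-V/def2-TZVP lies within 0.5 kcal/mol of that; of the 373 ranked pairs the ranking survives in 354; the 0.2 kcal/mol of a difference compares with 0.7 kcal/mol for a reaction energy on its own: at least double; the counts compare one setting with the other and give no verdict on either level.

The rule holds exactly here: the difference is the same to the tenth at both settings; and the formyl member keeps the lower reaction energy from M06-2X/def2-TZVP to ωB97M-V/def2-TZVP.

How often such an estimate holds was counted on some computed cases of the class; for further cases it may hold less often.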